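Start with what is drawn. The three-atom partner `[CH:3]#[N+:9][NH-:7]` has a terminal carbon, C3, that carries one hydrogen, a central N9 drawn with a positive charge, and a terminal N7 that carries one hydrogen and a negative charge. The alkyne `C[C:5]#[C:6]C=O` has a methyl group on C5 and an aldehyde group on C6. In the product `C[c:5]1[cH:3][n:9][nH:7][c:6]1C=O` the methyl carbon C5 is joined to C3 and the aldehyde-bearing C6 is joined to N7, so a five-membered ring has closed. C3-C5 forms and N7-C6 forms in the same step.

How high is the climb, and how does the figure change with the way it is quoted? A convention is needed before any energy: unless something else is named, an energy here is an electronic energy at ωB97M-V/def2-TZVP on geometries from B3LYP-D3(BJ)/def2-SVP in the gas phase, and a barrier is counted from the complex of the two partners. For this cycloaddition the calculation gives a barrier of 13.3 kcal/mol in electronic energy above the complex of the two partners at ωB97M-V/def2-TZVP//B3LYP-D3(BJ)/def2-SVP in the gas phase.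

Now the kind of energy, one correction at a time. As for the vibrations at rest, going from electronic energy to electronic energy with zero-point energy at B3LYP-D3(BJ)/def2-SVP in the gas phase moves the barrier, counted from the complex of the two partners, by 0.0 kcal/mol, which counts as about the same. With the thermal terms included, going from electronic energy to enthalpy at B3LYP-D3(BJ)/def2-SVP in the gas phase moves the barrier, counted from the complex of the two partners, by 0.8 kcal/mol, which counts as about the same. The next rung is the free energy, where going from electronic energy to free energy (harmonic, 1 atm) at B3LYP-D3(BJ)/def2-SVP in the gas phase raises the barrier, counted from the complex of the two partners, by 2.0 kcal/mol. With the soft vibrations handled after Grimme, going from electronic energy to free energy (low modes after Grimme, 1 atm) at B3LYP-D3(BJ)/def2-SVP in the gas phase raises the barrier, counted from the complex of the two partners, by 1.1 kcal/mol.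

For dissolved species the standard state is a fixed reference concentration at which every species is counted, where gases are counted at a fixed reference pressure. What does that switch do to a barrier counted from a complex? With the harmonic treatment, going from electronic energy to free energy (harmonic, 1 M) at B3LYP-D3(BJ)/def2-SVP in the gas phase raises the barrier, counted from the complex of the two partners, by 2.0 kcal/mol.

Next, the same geometries under other methods: with the saddle point and the minima on both sides kept as optimised at B3LYP-D3(BJ)/def2-SVP, the barrier in electronic energy above the complex of the two partners in the gas phase comes to 13.2 kcal/mol at B3LYP-D3(BJ)/def2-SVP, 13.8 kcal/mol at B3LYP/6-31G(d), 11.9 kcal/mol at B3LYP-D3(BJ)/6-31G(d) and 13.3 kcal/mol at ωB97M-V/def2-TZVP. Taking the first alternative against the method of the geometry, set against B3LYP-D3(BJ)/def2-SVP, B3LYP/6-31G(d)//B3LYP-D3(BJ)/def2-SVP moves the barrier, counted from the complex of the two partners, by 0.6 kcal/mol, which counts as about the same, both in electronic energy in the gas phase. For the second, set against B3LYP-D3(BJ)/def2-SVP, B3LYP-D3(BJ)/6-31G(d)//B3LYP-D3(BJ)/def2-SVP lowers the barrier, counted from the complex of the two partners, by 1.3 kcal/mol, both in electronic energy in the gas phase.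

Then the surroundings. In the first toluene model, going from the gas phase to a conductor-like polarizable continuum model of toluene at B3LYP-D3(BJ)/def2-SVP, in electronic energy, lowers the barrier, counted from the complex of the two partners, by 1.5 kcal/mol. In the other toluene model, going from the gas phase to the SMD (solvation model based on density) continuum model of toluene at B3LYP-D3(BJ)/def2-SVP, in electronic energy, lowers the barrier, counted from the complex of the two partners, by 1.7 kcal/mol. For acetonitrile, going from the gas phase to a conductor-like polarizable continuum model of acetonitrile at B3LYP-D3(BJ)/def2-SVP, in electronic energy, lowers the barrier, counted from the complex of the two partners, by 2.8 kcal/mol. With the second acetonitrile model, going from the gas phase to the SMD (solvation model based on density) continuum model of acetonitrile at B3LYP-D3(BJ)/def2-SVP, in electronic energy, lowers the barrier, counted from the complex of the two partners, by 3.0 kcal/mol.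

Which single number carries all the thermal corrections? Back in the gas phase, the computed result is a barrier of 14.5 kcal/mol in free energy (low modes after Grimme, 1 M) above the complex of the two partners at ωB97M-V/def2-TZVP//B3LYP-D3(BJ)/def2-SVP in the gas phase.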